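`N#C[C:1]1=[C:10](C#N)[C@:2]2(c3ccccc3)[CH:7]=[CH:4][C@H:11]1[CH2:8][CH2:6]2`

Phenyl on C2, a cyano group each on C1 and C10, one hydrogen on C11: that is what the drawing shows at and beside the reacting atoms, `N#C[C:1]1=[C:10](C#N)[C@:2]2(c3ccccc3)[CH:7]=[CH:4][C@H:11]1[CH2:8][CH2:6]2>>N#C[c:1]1[c:10](C#N)[c:2](-c2ccccc2)[cH:7][cH:4][cH:11]1.[CH2:8]=[CH2:6]`. The step drawn here, read from left to right, is a retro-Diels-Alder loss of an alkene from a bicyclooctadiene to an arene.

The reactant has two bridgehead carbons, C2 and C11, linked by three two-carbon bridges. One bridge is C10 and C1, joined by a double bond and each carrying its cyano group, with C10 attached to C2 and C1 attached to C11. The second bridge is C7 and C4, also joined by a double bond, each carbon with one hydrogen, C7 attached to C2 and C4 attached to C11. The third is the saturated bridge, two methylene groups, with C6 attached to C2 and C8 attached to C11. The bicyclic core holds three six-membered rings, each made of two bridges and the two bridgeheads. The bridgeheads differ as drawn: C2 is quaternary and bears the phenyl ring, while C11 bears hydrogen.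

Two bonds break, C2-C6 and C11-C8, and these are the links of the saturated bridge to the bridgeheads. C8-C6 rises to a double bond, and the two methylene carbons leave as ethene. No bond forms between atoms that were apart. C2-C10, C2-C7, C1-C11 and C11-C4 gain double-bond character, and the drawn double bonds C10-C1 and C4-C7 become ring bonds of the new benzene ring, which carries the phenyl ring on C2, the cyano groups on C10 and C1, and hydrogen on C11, C4 and C7.

On geometries from B3LYP-D3(BJ)/def2-SVP throughout: electronic energies in the gas phase, with barriers from the reactant at its lowest located minimum. Between B3LYP-D3(BJ)/def2-SVP and B3LYP-D3(BJ)/def2-TZVP this step's barrier moves by -2.5 kcal/mol: from 28.2 kcal/mol to 25.7 kcal/mol. For that change the class's median is -2.5 kcal/mol over 112 steps computed alike; eight of ten lie between -2.8 kcal/mol and -2.1 kcal/mol; this step lies inside that span. The barrier at B3LYP-D3(BJ)/def2-SVP with the class's median added came within 0.4 kcal/mol of the barrier at B3LYP-D3(BJ)/def2-TZVP in eight of ten or more of these steps: allow for as much on a next step of the class. On this step itself 28.2 kcal/mol with the median added gives 25.7 kcal/mol, 0.0 kcal/mol from the 25.7 kcal/mol at B3LYP-D3(BJ)/def2-TZVP: within that allowance; without the median added the miss is 2.5 kcal/mol; this step is itself among the 112 steps counted. On the same geometries the more reliable ωB97M-V/def2-TZVP gives this step a barrier of 35.0 kcal/mol.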